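Student: How does the reaction `[O:3]=[CH2:5].C=[C:1](C)[CH:6](N)[NH2:7]>>C=[C:1](C)[CH2:5][OH:3].[H]/[N:7]=[CH:6]\N` run along its path, and where on it does the transition state lie?

Start with what the drawings show. The first partner is formaldehyde, `[O:3]=[CH2:5]`, with the carbonyl carbon C5 and the carbonyl oxygen O3. The second is `C=[C:1](C)[CH:6](N)[NH2:7]`. Its carbon C1 is the inner carbon of an alkene and carries a methyl group, a terminal methylene group and the carbon C6. C6 in turn bears two amino groups, and one of them holds the nitrogen N7 with the hydrogen H7. On the product side stand an allylic alcohol, `C=[C:1](C)[CH2:5][OH:3]`, and the fragment `[H]/[N:7]=[CH:6]\N`. Two bonds form, C5-C1 and O3-H7. Two bonds break, C1-C6 and H7-N7. In the drawings C6-N7 rises to a double bond and C5-O3 drops to a single bond. The reacting atoms form a ring of six atoms at the transition state.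

What would one expect from the structures alone? The forecaster reasoned that C1 is a vinylic carbon without any group to support the carbanion-like character it would acquire during the exchange. It also thought that substitution at a carbon which stays trigonal should be geometrically demanding, so the barrier was expected to lie above that of ordinary ene or hydrogen-transfer processes. The forecaster argued that the hydrogen is the lightest and most mobile participant, so its move from nitrogen to oxygen should start ahead of the carbon skeleton. The bond from H7 to nitrogen was expected to loosen before the bond from H7 to oxygen is made. The forecaster concluded that the path would pass one transition state in two recognisable stages, proton transfer and then carbon-carbon exchange. The transition state was expected near the middle of the path.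

Now follow the path itself. Two conventions apply throughout: the level is B3LYP-D3(BJ)/def2-SVP in the gas phase and the energies are given in electronic energy, unless something else is named; a barrier is counted from the complex of the two partners. In addition, charges are IAO charges and bond orders are Wiberg bond orders in the IAO basis.

Look at the reactant end and at where the four changing bonds stand there: at 1% of the stretch of the path in which the bonds change the electronic energy at B3LYP-D3(BJ)/def2-SVP in the gas phase is 14.4 kcal/mol above the complex of the two partners, with C5-C1 at 2.41 Å (bond order 0.08), O3-H7 at 1.83 Å (0.06), C1-C6 at 1.62 Å (0.90), H7-N7 at 1.02 Å (0.86).

Next, the top of the path. For the location of the saddle point, the transition state comes at 45% of the stretch of the path in which the bonds change. The calculation gives a barrier of 37.7 kcal/mol in electronic energy above the complex of the two partners at B3LYP-D3(BJ)/def2-SVP in the gas phase, and the second level on the same geometry gives a barrier of 46.7 kcal/mol in electronic energy above the complex of the two partners at ωB97M-V/def2-TZVP//B3LYP-D3(BJ)/def2-SVP in the gas phase. On the height, the blind forecast of 50.0 kcal/mol for the barrier in electronic energy above the complex of the two partners at B3LYP-D3(BJ)/def2-SVP in the gas phase lies 12.3 kcal/mol over the calculated value. The blind forecast that the transition state would be central does not hold: judged by how far the bond changes have come, the transition state is early.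

What is there to see beyond the top? Watch the hydrogen H7 between its two neighbours, and the two carbon-carbon contacts at C1: at 75% of the stretch of the path in which the bonds change the electronic energy at B3LYP-D3(BJ)/def2-SVP in the gas phase is 13.1 kcal/mol above the complex of the two partners, with C5-C1 at 1.72 Å (bond order 0.87), O3-H7 at 1.11 Å (0.57), C1-C6 at 2.36 Å (0.07), H7-N7 at 1.40 Å (0.32).

That leaves the sequence of the bond changes. For the carbon skeleton against the hydrogen, along the path H7-N7 lags behind C1-C6, and along the path H7-N7 lags behind C5-C1. The forecast that the hydrogen would move ahead of the carbon skeleton does not hold. Regarding the two bonds to H7, the blind forecast that H7-N7 would change before O3-H7 along the path does not hold: along the path H7-N7 and O3-H7 change together. Finally, the shape of the path: the forecast that the path would run in two stages does not hold: the path runs in one stage.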